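Bonds to be made and broken in `CC[C@:9]1(c2ccc(C(C)=O)cc2)[CH2:3][C:6](=O)[O:1]1>>CC[C:9](c1ccc(C(C)=O)cc1)=[O:1].O=[C:6]=[CH2:3]`: C3-C9 breaks, O1-C6 breaks, and no new bond forms between atoms that were unbonded. The other two bonds to track are C3-C6 and C9-O1, and each rises to a double bond.

The step drawn here, read from left to right, is a [2+2] cycloreversion of a beta-lactone to a ketene and a carbonyl compound.

Now the reactant, slowly, for later me. `CC[C@:9]1(c2ccc(C(C)=O)cc2)[CH2:3][C:6](=O)[O:1]1` has a four-membered ring made of one oxygen and three carbons. Going round it by label: O1 is bonded to C6, C6 to C3, C3 to C9, and C9 to O1. The two bonds that break are opposite edges of this ring, and the two that gain double-bond character are the remaining edges.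

Atom by atom. C6 carries the exocyclic carbonyl oxygen as well as O1, so C6 is the ester carbon of the lactone and O1 is its ring oxygen. C3 is a plain methylene between C6 and C9, with two hydrogens and no substituent. C9 is the heavily decorated corner: besides O1 and C3 it bears an ethyl group and a benzene ring, and it is drawn with a defined configuration. That benzene ring has an acetyl group para to C9. The acetyl group stands well away from anything on the bond list, and none of its bonds changes.

Then the products, one molecule in and two out. In `CC[C:9](c1ccc(C(C)=O)cc1)=[O:1]`, C9 is a ketone carbon, double-bonded to O1, and it keeps its ethyl group and its benzene ring. C9 has three neighbours here, and the drawn stereocentre is gone. This product has two ketone groups para to each other on one benzene ring: the new one at C9 and the untouched acetyl group. In `O=[C:6]=[CH2:3]`, the ketene, C3 is double-bonded to C6, C3 keeps both hydrogens, and C6 keeps its own oxygen, with C3 and that oxygen as its two neighbours.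

Bookkeeping: O1 leaves with C9, C3 leaves with C6, and no hydrogen moves.

Energies are electronic, at B3LYP-D3(BJ)/def2-SVP in the gas phase, counted from the minimum at the reactant end of the path; how far a bond has come means the share made of its change in Wiberg bond order between the path's two ends. 48.2 kcal/mol up to the saddle point, +21.9 kcal/mol from end to end of the path. At the saddle point C3-C9 measures 2.43 Å (bond order 0.28) and O1-C6 measures 1.61 Å (bond order 0.61). There the two breaking bonds have come 57% of their way on the mean; in its class, 143 steps computed alike, the median is 62% and eight of ten lie between 55% and 68%: this step lies inside that span. Cut in two at their median reaction energy, +25.4 kcal/mol, these steps part so: the less uphill half has its saddle points at a median of 57%, the other half at 65%: in this class the bonds have come less far at the saddle points of the less uphill steps; this step is of the less uphill half. Three classes, computed alike and ordered by their median reaction energies, each with that median and, behind it, the median of how far the bonds have come at its saddle points: 123 steps of the kind a 1,3-dipolar cycloaddition of an azomethine ylide to an alkyne: -67.2 kcal/mol, 21%; 342 steps of the kind a [2+2] cycloaddition of a ketene with a carbonyl compound to a beta-lactone: -30.7 kcal/mol, 34%; this step's own class, 143 steps: +25.4 kcal/mol, 62%. With the geometries unchanged, a better level, ωB97M-V/def2-TZVP, gives this step a barrier of 55.3 kcal/mol.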